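The forecaster could see the two structures, the bonds that change, the level and the medium, and not one number from the calculation. The step on the page is `CC(=O)[N-:8]/[N+:5](C)=[N:1]/C.C/[CH:3]=[CH:7]/CC#N>>CC(=O)[N:8]1[N:5](C)[N:1](C)[C@H:7](CC#N)[C@H:3]1C`. As drawn, from left to right, this step is a 1,3-dipolar cycloaddition of an azimine to an alkene. Partner A is `C/[N:1]=[N+:5](\C)[N-:8]C(C)=O`, which bears N1, N5 and N8, and partner B is `C/[CH:3]=[CH:7]/CC#N`, which bears C3 and C7.

Reading the drawing as a chemist at the hood would, N8 carries the acetyl group and the formal negative charge, N5 in the middle carries a methyl group and the formal positive charge, and N1 at the other end carries a methyl group. On the alkene, C3 bears a methyl group and C7 bears a cyanomethyl group. Two new bonds form, N1-C7 and N8-C3, and they tie the ends of the nitrogen chain to the two alkene carbons. The product is a five-membered ring of three nitrogens and two carbons.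

The forecaster judged the alkene essentially unactivated, so the two ends of the dipole should react on comparable terms. It reasoned that the acetyl group would draw the lone pair of N8 into the carbonyl, which would leave N8 the more reluctant end. The forecaster thought the methyl group on C3 would also favour N1 attacking C7 first. N8-C3 should therefore trail N1-C7, and the forecaster expected N8-C3 to be the longer of the two at the transition state. The forecaster expected that transition state to be central, with only a modest mismatch between the bonds. For the barrier, the forecaster argued that an acylated dipole and an unactivated alkene would pay an electronic barrier and, on top of it, an entropic penalty for bringing two molecules together.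

Now to the calculation, and to the geometry of the saddle point, which has a single imaginary frequency of 356i cm-1. Start with the bond at N1: the optimised structure has N1-C7 at 2.08 Å at the transition state. The forecast of 2.12 Å for N1-C7 was 0.04 Å too long, which counts as a hit. At N8, the end with the acetyl group, the same geometry shows N8-C3 at 2.07 Å. The forecast of 2.30 Å for N8-C3 was 0.23 Å too long. For scale, the finished ring has N1-C7 at 1.46 Å at the product end of the path and N8-C3 at 1.47 Å.

How far have the two new bonds come? The bond orders are of Wiberg's kind, in the IAO basis and the charges are IAO charges, at B3LYP-D3(BJ)/def2-SVP. The saddle point carries N1-C7 with a bond order of 0.43 at the transition state and N8-C3 with a bond order of 0.39. N1-C7 has made 44% of its change in bond order, and N8-C3 has made 41% of its change in bond order. The two forming bonds have made 42% of their change in bond order on average. The blind forecast that the transition state would be central holds: this is a central transition state. Along the path the bonds change in one stage, and along the path N1-C7 and N8-C3 change together.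

In the drawn product, N1-N5 and C7-C3 each drop to a single bond. Partway there, the saddle point has N1-N5 with a bond order of 1.31 at the transition state and C7-C3 with a bond order of 1.41. Between the two partners, partner A has taken up 0.05 e of charge at the transition state, and partner B has given up 0.05 e of charge at the transition state.

The cost of reaching this geometry comes next. The level is B3LYP-D3(BJ)/def2-TZVP//B3LYP-D3(BJ)/def2-SVP in the gas phase and the energies are given in free energy (low modes after Grimme, 1 M), unless something else is named; a barrier is counted from the separated molecules. The electronic distortion energy of partner B at B3LYP-D3(BJ)/def2-SVP in the gas phase, 14.3 kcal/mol, is larger than that of partner A, 9.7 kcal/mol. The 9.7 kcal/mol of electronic energy to distort partner A, the 14.3 kcal/mol of electronic energy to distort partner B and the electronic interaction energy of -19.2 kcal/mol between them add up to the barrier of 4.8 kcal/mol in electronic energy above the separated molecules at B3LYP-D3(BJ)/def2-SVP in the gas phase. Over the whole step, from one side of the arrow to the other, the calculation has a reaction energy of -19.8 kcal/mol in free energy (low modes after Grimme, 1 M) between the separate, relaxed molecules of the two sides at B3LYP-D3(BJ)/def2-TZVP//B3LYP-D3(BJ)/def2-SVP in the gas phase. For a chemist planning this step, the figure to look at is a 25.9 kcal/mol barrier in free energy (low modes after Grimme, 1 M) above the separated molecules at B3LYP-D3(BJ)/def2-TZVP//B3LYP-D3(BJ)/def2-SVP in the gas phase. The blind forecast of 25.0 kcal/mol for the barrier in free energy (low modes after Grimme, 1 M) above the separated molecules at B3LYP-D3(BJ)/def2-TZVP//B3LYP-D3(BJ)/def2-SVP in the gas phase was 0.9 kcal/mol too low, which counts as a hit. B3LYP-D3(BJ)/def2-TZVP puts this step's reaction energy too high: on the same geometries ωB97M-V/def2-TZVP gives -31.7 kcal/mol in free energy.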